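I start from the drawing, `[H]/[N:5]=[CH:3]/[CH2:1][C:9](N)(O)[OH:2]`. C9 carries an amino group and two hydroxyl groups, and one of those is O2 with H2 on it. C9 is also joined to the methylene carbon C1. C1 is joined to C3, the imine carbon, and C3 is double-bonded to N5. I count round: H2, O2, C9, C1, C3, N5. Six atoms, so a ring of six can close through H2.

What has to happen? The products are `N[C:9](=[O:2])O` and `[CH2:1]=[CH:3][NH2:5]`. N5-H2 forms. O2-H2 breaks. C9-C1 breaks. C9-O2 rises to a double bond. C1-C3 rises to a double bond. C3-N5 drops to a single bond. I take that as settled and move on.

Now what one would expect from the structures alone. The forecaster reasoned that N5 would accept a proton readily and that O2 would give it up readily. It reasoned that the hydrogen transfer should therefore run ahead of the carbon-carbon cleavage. The forecaster thought that partial proton transfer would at once weaken the carbon-carbon bond, so it expected a single event without an intermediate. The forecaster argued that the amino and hydroxyl groups on C9 would stabilise the developing carbonyl, and that the six-membered arrangement should help. It expected a carbon-carbon sigma bond to keep its price, and it guessed its barrier on that balance. The forecaster pictured a transferred proton and a partly broken carbon-carbon bond at the saddle, and it guessed a central transition state.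

I need conventions to go further. On energies, barriers are counted from the minimum at the reactant end of the path; unless something else is named they are given in electronic energy, in the gas phase, at B3LYP-D3(BJ)/def2-SVP. On bonds, by bond order is meant the Wiberg bond order in the IAO basis.

I follow the path from the reactant end. I want the top of the climb, and there I look at where H2 stands between O2 and N5, and at the length of C9-C1. The calculation gives the following near the top: 49% into the stretch of the path in which the bonds change, the electronic energy at B3LYP-D3(BJ)/def2-SVP in the gas phase stands at 23.3 kcal/mol above the minimum at the reactant end of the path; N5-H2 is 1.10 Å long (bond order 0.68), O2-H2 is 1.51 Å long (0.21), C9-C1 is 1.87 Å long (0.54).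

How high is the climb as a barrier? The calculation gives a barrier of 23.3 kcal/mol in electronic energy above the minimum at the reactant end of the path at B3LYP-D3(BJ)/def2-SVP in the gas phase. Beside it stands a barrier of 28.0 kcal/mol in electronic energy above the minimum at the reactant end of the path at ωB97M-V/def2-TZVP//B3LYP-D3(BJ)/def2-SVP in the gas phase. On the height, the blind forecast of 27.0 kcal/mol for the barrier in electronic energy above the minimum at the reactant end of the path at B3LYP-D3(BJ)/def2-SVP in the gas phase came out 3.7 kcal/mol too high.

Where does the saddle lie in terms of the bonds? On that, the blind forecast that the transition state would be central does not hold: judged by how far the bond changes have come, the transition state is late.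

Next question: how do the two bonds to H2 move relative to each other? The calculation finds that along the path N5-H2 and O2-H2 change together. And the carbon-carbon bond against the hydrogen transfer? On the sequence, the blind forecast that O2-H2 would change before C9-C1 along the path holds: along the path O2-H2 changes before C9-C1.

Is there any break in the path? On its shape, the forecast that the path would run in one stage holds: along the path the bonds change in one stage.

I go on to the product end. There I look at the gap between C9 and C1, and at what remains between O2 and H2. The calculation finds that 98% into the stretch of the path in which the bonds change, the electronic energy at B3LYP-D3(BJ)/def2-SVP in the gas phase stands at 9.6 kcal/mol above the minimum at the reactant end of the path; N5-H2 is 1.02 Å long (bond order 0.84), O2-H2 is 1.83 Å long (0.06), C9-C1 is 2.33 Å long (0.11).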